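`[CH2:9]=[O+:7][O-:5].C[C:2]1=[CH:1]CCCC1=O`

Two bonds have to be made: C9-C2 forms and O5-C1 forms. None has to be broken outright. In the same step C9-O7 drops to a single bond, and C2-C1 drops to a single bond. The reactants are the three-atom unit `[CH2:9]=[O+:7][O-:5]`, with a formal positive charge on O7 and a formal negative charge on O5, and the cyclic enone `C[C:2]1=[CH:1]CCCC1=O`, in which C2 bears the methyl group and is attached to the carbonyl carbon. C9 and O5 are the two ends of the three-atom unit, and C2 and C1 are neighbours, so a ring of five atoms closes, fused to the six-membered carbocycle of `C[C@]12COO[C@H]1CCCC2=O`. The saddle point located for this addition has the endo shape. How high is it, and does the answer depend on the kind of energy in which it is quoted? One convention comes before any value: energies are given in electronic energy at ωB97M-V/def2-TZVP//B3LYP-D3(BJ)/def2-SVP in the gas phase, unless something else is named, and a barrier is counted from the separated molecules. In that convention the saddle point has a barrier of -4.4 kcal/mol in electronic energy above the separated molecules at ωB97M-V/def2-TZVP//B3LYP-D3(BJ)/def2-SVP in the gas phase. The same stationary point can then be followed through the thermal corrections, one at a time. With the vibrational ground state included, going from electronic energy to electronic energy with zero-point energy at B3LYP-D3(BJ)/def2-SVP in the gas phase raises the barrier, counted from the separated molecules, by 1.7 kcal/mol. The resulting value is a barrier of -2.8 kcal/mol in electronic energy with zero-point energy above the separated molecules at ωB97M-V/def2-TZVP//B3LYP-D3(BJ)/def2-SVP in the gas phase. The thermal energy terms lead to a barrier of -3.4 kcal/mol in enthalpy above the separated molecules at ωB97M-V/def2-TZVP//B3LYP-D3(BJ)/def2-SVP in the gas phase. What happens once the entropy term enters? According to the frequency calculation, going from electronic energy to free energy (harmonic, 1 atm) at B3LYP-D3(BJ)/def2-SVP in the gas phase raises the barrier, counted from the separated molecules, by 14.0 kcal/mol. The calculation yields a barrier of 9.6 kcal/mol in free energy (harmonic, 1 atm) above the separated molecules at ωB97M-V/def2-TZVP//B3LYP-D3(BJ)/def2-SVP in the gas phase. The harmonic entropy of very soft vibrations is a delicate quantity, and a correction after Grimme addresses it. In this treatment the entropy of each vibration is interpolated between that of a harmonic oscillator and that of a free rotor, approaching the rotor as the vibration becomes softer, while zero-point energy and enthalpy remain harmonic. With this treatment the saddle point has a barrier of 9.8 kcal/mol in free energy (low modes after Grimme, 1 atm) above the separated molecules at ωB97M-V/def2-TZVP//B3LYP-D3(BJ)/def2-SVP in the gas phase. The last choice is the standard state. In the harmonic treatment the other standard state gives a barrier of 7.7 kcal/mol in free energy (harmonic, 1 M) above the separated molecules at ωB97M-V/def2-TZVP//B3LYP-D3(BJ)/def2-SVP in the gas phase. Combining both changes leaves a barrier of 7.9 kcal/mol in free energy (low modes after Grimme, 1 M) above the separated molecules at ωB97M-V/def2-TZVP//B3LYP-D3(BJ)/def2-SVP in the gas phase.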